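In `COC(=O)[C@@H]1[C@@H](OC)[C@H:9]2[CH:3]=[CH:6][C@@H:2]1[C:8](=O)[O:7]2>>O=[C:8]=[O:7].COC(=O)[C@@H]1[C@@H](OC)[CH:9]=[CH:3][CH:6]=[CH:2]1` the bridgehead C2 stands next to a ring carbon bearing the methyl ester group, the bridgehead C9 stands next to a ring carbon bearing the methoxy group, and those two substituted carbons are bonded to each other. The step drawn here, read from left to right, is a retro-Diels-Alder loss of carbon dioxide from the bicyclic adduct of a 2-pyrone and an alkene. The reactant `COC(=O)[C@@H]1[C@@H](OC)[C@H:9]2[CH:3]=[CH:6][C@@H:2]1[C:8](=O)[O:7]2` has a six-membered carbocycle made of C2, C6, C3, C9 and the two substituted carbons, with a double bond between C3 and C6. A bridge of two atoms spans this ring from C2 to C9: C2 bears the carbonyl carbon C8, C9 bears the ring oxygen O7, and C8 and O7 are bonded to each other. C8 carries its carbonyl oxygen as well, and each of the two bridgeheads bears one hydrogen. Two bonds break, C2-C8 and C9-O7. The bridge leaves as carbon dioxide, `O=[C:8]=[O:7]`, in which O7-C8 rises to a double bond. In the carbocycle, `COC(=O)[C@H]1[CH:2]=[CH:6][CH:3]=[CH:9][C@@H]1OC`, C2-C6 and C3-C9 each rise to a double bond, and C6-C3 drops to a single bond. C2 and C9 each now bear one hydrogen and form the two ends of a diene, with C6 and C3 at its centre. Geometries from B3LYP-D3(BJ)/def2-SVP; on them electronic energies in the gas phase, barriers from the reactant at its lowest located minimum. This step's barrier reads 32.1 kcal/mol at B3LYP-D3(BJ)/def2-SVP and 39.4 kcal/mol at ωB97M-V/def2-TZVP, a move by +7.3 kcal/mol. The 244 steps of its class computed alike show +6.9 kcal/mol in the median for that change, eight of ten between +6.3 kcal/mol and +7.3 kcal/mol: this step lies at the upper edge of that span. The barrier at B3LYP-D3(BJ)/def2-SVP with the class's median added came within 0.6 kcal/mol of the barrier at ωB97M-V/def2-TZVP in eight of ten or more of these steps: allow for as much on a next step of the class. With nothing added this step's barriers at B3LYP-D3(BJ)/def2-SVP and at ωB97M-V/def2-TZVP lie 7.3 kcal/mol apart; with the median added the sum reads 39.0 kcal/mol and misses by 0.4 kcal/mol: within the allowance. This step is one of the 244 steps counted.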